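`[CH:3]#[N+:2][CH2-:6].C[C:4]1=[CH:1]C(=O)OC1=O>>C[C@@:4]12C(=O)OC(=O)[C@@H:1]1[CH2:6][N:2]=[CH:3]2`

`C[C:3]#[N+:2][CH2-:6].C[C:4]1=[CH:1]C(=O)OC1=O>>C[C:3]1=[N:2][CH2:6][C@H:1]2C(=O)OC(=O)[C@@:4]12C`

The two reactions shown share their class: either one, taken from left to right as drawn, is a 1,3-dipolar cycloaddition of a nitrile ylide to an alkene.

Common to the hydrogen member and the methyl member is the alkene partner on the left-hand side: a five-membered cyclic anhydride with a methyl group on C4 and a hydrogen on C1, these two ring carbons being joined by a double bond. The other partner in each member is a nitrile ylide built on the chain C3, N2, C6: a triple bond joins C3 to N2, N2 carries a formal positive charge, and C6 is a methylene end with a formal negative charge. The right-hand side of each reaction is one neutral bicyclic molecule, in which a new five-membered ring of C3, N2, C6, C1 and C4 is fused to the anhydride ring along C4-C1. C3-C4 and C6-C1 are new bonds. C4-C1 drops to a single bond, and the triple bond of the ylide becomes a carbon-nitrogen double bond in the new ring. The one group that is changed is the substituent on C3: hydrogen in the hydrogen member, methyl in the methyl member. On both sides it sits directly on an atom whose bonds change: on the left-hand side at the carbon end of the triple bond, on the right-hand side on the ring carbon that is double-bonded to N2 and bonded to C4.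

Structures are not part of the comparison: reactants and products are those optimised at B3LYP-D3(BJ)/def2-SVP for both levels; neither the kind of energy nor the medium changes: each number is an electronic reaction energy in the gas phase; a difference of 1.0 kcal/mol or less is too close to call; above that, the lower reaction energy is the more negative or less positive one; right-hand side less left-hand side, taken between the separate, relaxed molecules of the two sides: that is either member's reaction energy.

At B3LYP/def2-SVP the reaction energy of the hydrogen member is -59.3 kcal/mol and that of the methyl member -60.4 kcal/mol: the methyl member is lower in reaction energy by 1.1 kcal/mol.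

At B3LYP-D3(BJ)/def2-SVP the hydrogen member shows a reaction energy of -66.7 kcal/mol, the methyl member one of -69.5 kcal/mol: the methyl member is lower in reaction energy by 2.8 kcal/mol.

The methyl member's reaction energy less the hydrogen member's equals the energy of an exchange on paper, in which the methyl member's reaction runs forwards and the hydrogen member's backwards.

The shifts from B3LYP/def2-SVP to B3LYP-D3(BJ)/def2-SVP are -7.4 kcal/mol (the hydrogen member) and -9.1 kcal/mol (the methyl member); the difference between the two changes by 1.7 kcal/mol, from -1.1 kcal/mol to -2.8 kcal/mol.

For 328 counted pairs from 315 reactions of the class, by size, reaction energies shift by 7.4 kcal/mol in the median and differences change by 0.7 kcal/mol; eight in ten differences change by no more than 1.3 kcal/mol; of 192 pairs with a lower member at B3LYP/def2-SVP, that member is still the lower at B3LYP-D3(BJ)/def2-SVP in 170, the other one in 2, and the call is too close in 20; the pairs counted for the class include this pair.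

Given a further pair from this class, estimate the difference at B3LYP-D3(BJ)/def2-SVP by the one at B3LYP/def2-SVP; eight times out of ten the two lie within 1.3 kcal/mol; the ranking is kept in 170 of 192 ranked pairs; one reaction energy alone shifts by 7.4 kcal/mol in the median, at least double the 0.7 kcal/mol of a difference; the counts compare one setting with the other and give no verdict on either level.

Held against that rule, this pair's difference changes by 1.7 kcal/mol, outside the rule's 1.3 kcal/mol; and the methyl member keeps the lower reaction energy from B3LYP/def2-SVP to B3LYP-D3(BJ)/def2-SVP.

How often such an estimate holds was counted on some computed cases of the class; for further cases it may hold less often.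

On the same geometries the more reliable ωB97M-V/def2-TZVP gives reaction energies of -73.4 kcal/mol for the hydrogen member and -76.5 kcal/mol for the methyl member.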